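`[CH2:3]=[N+:7]=[N-:1].CC(=O)[C:9]1=[CH:8]C(=O)C=CC1=O`

Let us take the bonds one by one, and you keep the atom labels in view as we go. C3-C8 forms. N1-C9 forms. Those are the two new bonds, and they tie `[CH2:3]=[N+:7]=[N-:1]` onto `CC(=O)[C:9]1=[CH:8]C(=O)C=CC1=O` to give `CC(=O)[C@@:9]12C(=O)C=CC(=O)[C@@H:8]1[CH2:3][N:7]=[N:1]2`.

Look at what each partner brings. In the small partner, C3 is the methylene end, N7 is the middle nitrogen with the formal positive charge, and N1 is the terminal nitrogen with the formal negative charge. In the other partner, C9 is the ring carbon that bears the acetyl group, and C8 is its neighbour in the ring, bearing a hydrogen. C8-C9 drops to a single bond. C3-N7 drops to a single bond as well. Count the atoms involved: C3, N7, N1, C9, C8. At the transition state the reacting atoms form a ring of five atoms, and a carbonyl group conjugated with the reacting C8-C9 double bond is s-cis to that bond.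

What is still open? Where on the path does the transition state lie? How high is it? And do the two new bonds change side by side, or one after the other? You will collect the answers as we walk from the reactant end to the product end.

Two conventions, so that every number is clear to you. On the bonds, by bond order is meant the Wiberg bond order in the IAO basis, by charge the IAO charge. On the energies, energies are given in electronic energy at B3LYP-D3(BJ)/def2-SVP in the gas phase, unless something else is named, and a barrier is counted from the complex of the two partners.

Now stand near the reactant end and look at the two gaps, from the methylene carbon to C8 and from the terminal nitrogen to C9. In the calculation, at 2% of the stretch of the path in which the bonds change the electronic energy at B3LYP-D3(BJ)/def2-SVP in the gas phase is 2.0 kcal/mol above the complex of the two partners, with C3-C8 at 2.52 Å (bond order 0.12), N1-C9 at 2.78 Å (0.05).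

Where is the top? Keep your eye on the same two gaps. The computed path says that the transition state comes at 28% of the stretch of the path in which the bonds change. How high is that? The climb comes out as a barrier of 5.9 kcal/mol in electronic energy above the complex of the two partners at B3LYP-D3(BJ)/def2-SVP in the gas phase. On the same geometries, a second treatment of the energy gives a barrier of 6.5 kcal/mol in electronic energy above the complex of the two partners at ωB97M-V/def2-TZVP//B3LYP-D3(BJ)/def2-SVP in the gas phase.

And how is such a position to be judged? Here, judged by how far the bond changes have come, the transition state is early.

Move on past the top. What do you look at next? Again the two new contacts, each with its length and its bond order, and the energy against the starting complex. On this side of the summit, at 51% of the stretch of the path in which the bonds change the electronic energy at B3LYP-D3(BJ)/def2-SVP in the gas phase is 3.4 kcal/mol below the complex of the two partners, with C3-C8 at 1.68 Å (bond order 0.83), N1-C9 at 2.42 Å (0.32).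

Compare the two entries for yourself, the carbon-carbon contact against the nitrogen-carbon contact, at both of the places where we stopped.

One question remains, the one about sequence. Are there separate stages on the way? According to the computed profile, along the path the bonds change in one stage. And within it, which of the two new bonds keeps pace with which? The bond orders followed from one end to the other settle it: along the path N1-C9 lags behind C3-C8.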